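`CO[C:8]1=[CH:9][C:3](=O)[C@@H:4]1C[Si](C)(C)C>>CO/[C:8]([CH:9]=[C:3]=O)=[CH:4]/C[Si](C)(C)C`

`CO[C:8]1=[CH:9][C:3](=O)[C@@H:4]1CC#N>>CO/[C:8]([CH:9]=[C:3]=O)=[CH:4]/CC#N`

Each of the two reactions drawn here, read from left to right, is an electrocyclic ring opening of a cyclobutenone to a vinylketene. The single change between the two structures is the group on C4: a (trimethylsilyl)methyl group in the (trimethylsilyl)methyl member, a cyanomethyl group in the cyanomethyl member. Each reactant has a four-membered ring of C3, C4, C8 and C9. C3 is the carbonyl carbon. C8 carries a methoxy group and is double-bonded to C9, which bears one hydrogen. C4 is the saturated ring carbon, bonded to C3, to C8, to one hydrogen and to the varied group. The bond changes are the same in both members. C3-C4 breaks and the ring opens to a chain; no new bond joins atoms that were apart. C9-C8 drops to a single bond, while C3-C9 rises to a double bond and C8-C4 rises to a double bond. The varied group stands directly on C4, an atom that loses a bond, and is attached there through its methylene carbon; the silicon atom or the nitrile carbon lies one bond beyond that methylene, outside the reacting atoms. Each product is an open-chain vinylketene: C3 is the central ketene carbon, between the oxygen and C9, and C9 is joined to C8, which keeps the methoxy group and is double-bonded to C4, the carbon that keeps the varied group.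

No lower barrier is named where the two lie within 1.0 kcal/mol; a barrier means, for both members, the height above the reactant at its lowest located minimum; the barriers are given in electronic energy, all of them at B3LYP-D3(BJ)/def2-SVP; each structure is the one optimised in the gas phase, with the solvent model added by a single-point calculation. The barriers in the gas phase are 28.7 kcal/mol for the (trimethylsilyl)methyl member and 27.2 kcal/mol for the cyanomethyl member: the two lie 1.5 kcal/mol apart, and the cyanomethyl member has the lower barrier. In a conductor-like polarizable continuum model of acetonitrile one finds a barrier of 30.3 kcal/mol for the (trimethylsilyl)methyl member and of 29.8 kcal/mol for the cyanomethyl member: 0.5 kcal/mol apart, and so too close to call. The barriers move by +1.6 kcal/mol for the (trimethylsilyl)methyl member and by +2.6 kcal/mol for the cyanomethyl member between the gas phase and the conductor-like model of acetonitrile: the gap (the cyanomethyl member's barrier less the (trimethylsilyl)methyl member's) goes from -1.5 kcal/mol to -0.5 kcal/mol and so moves by 1.0 kcal/mol. Over 350 counted pairs, made of 307 reactions of this class, the median size of a barrier's move is 1.4 kcal/mol, that of a gap's move 0.4 kcal/mol; 0.7 kcal/mol or less is the move of eight gaps in ten; of the 237 pairs whose gap is called in the gas phase, the order in the conductor-like model of acetonitrile is the same in 213, the reverse in none and too close to call in 24; this pair is one of those counted. If a further pair of this class is in question, carry the gap over from the gas phase to the conductor-like model of acetonitrile unchanged and allow 0.7 kcal/mol, which covers eight cases of ten; a single barrier is another matter: its median move, 1.4 kcal/mol, is at least twice the gap's, 0.4 kcal/mol; these numbers leave aside how near the continuum model comes to the truth. For this pair the gap's move is 1.0 kcal/mol: beyond the 0.7 kcal/mol that covers eight cases of ten; the cyanomethyl member has the lower barrier in the gas phase; in the conductor-like model of acetonitrile the two are too close to call.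

How often such an estimate holds was counted on some computed cases of the class; for further cases it may hold less often.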